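The bonds to be made and broken carry their atom labels in `C/[C:3](=[N:9]\C=O)[NH2:7].[CH4:4]>>C[C:3]([NH:9]C=O)([NH2:7])[CH3:4]`. This step is classed by the bonds that change in it: a carbon-carbon bond forms, a hydrogen-nitrogen bond forms, a carbon-hydrogen bond breaks and a carbon-nitrogen double bond becomes a single bond; the other members are steps that start from two molecules, taken from a public data set and computed anew, that share this pattern. For the class it counts which bonds change and which of them share an atom, nothing else in the molecules; no member has more than 10 non-hydrogen atoms. One partner is a small open-chain amidine. Its central carbon, C3, carries a methyl group and the amino nitrogen N7, and a double bond joins it to N9. N9 bears no hydrogen in this molecule; its other substituent is a formyl group, attached through the formyl carbon. The second partner is methane, whose carbon C4 carries four hydrogens, one of them H4. Neither molecule contains a ring, and neither carries a formal charge. Both atoms that add across the double bond come from methane, whose C4-H4 bond breaks. C3-C4 forms at the carbon end of the double bond, N9-H4 forms at its nitrogen end, and C3-N9 drops to a single bond. At the saddle point C3, N9, H4 and C4 are the four members of a ring, and N7 lies outside it. In the product, C3 is a saturated carbon with two methyl groups, one of them built on C4, beside N7 and N9. N9 now bears the former H4 next to its formyl group. One level throughout, B3LYP-D3(BJ)/def2-SVP, geometries and harmonic frequencies included; 298.15 K, ideal gases at 1 atm each; in this class two molecules meet at the saddle point; each barrier is taken from the separated molecules. The Gibbs free energy of activation is the electronic barrier plus the changes in zero-point energy and thermal enthalpy, plus the entropy term, which is minus the temperature times the change in entropy. This step's barrier goes from 71.7 kcal/mol in electronic energy to 79.4 kcal/mol in free energy: by +7.7 kcal/mol. At the saddle point the two partners travel and tumble as one body; the free motion that is lost shows in the entropy term, +10.5 kcal/mol by itself. Four in five of 75 counted steps of the class show a correction from +7.4 kcal/mol to +11.2 kcal/mol, median +9.0 kcal/mol; this step's correction lies inside that range. An estimate for a further step of the class: its electronic barrier and 9.0 kcal/mol on top, give or take 2.2 kcal/mol; at least four counted steps in five bear that out. Tried on this step: 71.7 kcal/mol and 9.0 kcal/mol add up to 80.7 kcal/mol; the calculation gives 79.4 kcal/mol: 1.3 kcal/mol off, inside the margin.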